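`Fc1cccc([C:5]([CH:3]=[C:2]=[O:8])=[O:9])c1.C[C:4]#[CH:1]`

Two bonds to make, O9-C4 and C2-C1, and none to break outright, in `Fc1cccc([C:5]([CH:3]=[C:2]=[O:8])=[O:9])c1.C[C:4]#[CH:1]>>C[c:4]1[o:9][c:5](-c2cccc(F)c2)[cH:3][c:2](=[O:8])[cH:1]1`.

The step drawn here, read from left to right, is a [4+2] cycloaddition of an alpha-oxoketene with an alkyne to a 4H-pyran-4-one.

Left side, two molecules. The ketene `[O:8]=[C:2]=[CH:3][C:5](=[O:9])c1cccc(F)c1` first: C2 is double-bonded to both O8 and C3, C3 carries one hydrogen and a single bond to C5, and C5 is a ketone carbon with O9 as its oxygen. The other substituent on C5 is a phenyl ring with fluorine meta to the attachment point. Then propyne, `[CH:1]#[C:4]C`: C1 is the terminal carbon with its hydrogen, C4 is the internal carbon with the methyl group, and C4-C1 is the triple bond.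

Right side, one molecule, `C[c:4]1[cH:1][c:2](=[O:8])[cH:3][c:5](-c2cccc(F)c2)[o:9]1`. It is a six-membered ring with one oxygen in the ring. By labels, the ring runs O9, C4, C1, C2, C3, C5 and back to O9. Note the pairing: the ketone oxygen O9 bonds to the methyl-bearing C4, and the ketene carbon C2 bonds to the hydrogen-bearing C1. C5 keeps the fluorophenyl ring, C3 and C1 have one hydrogen each, and O8 sits outside the ring on C2.

Drawn with alternating bonds, the ring settles the rest. O9-C5 drops to a single bond. C3-C2 drops to a single bond too, and C5-C3 rises to a double bond. C4-C1 is a double bond on the product side.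

Each reaction energy is taken between the separate, relaxed molecules of the two sides; the comparison is of electronic energies in the gas phase; both levels are run on one set of geometries, from B3LYP-D3(BJ)/def2-SVP.

The reaction energy of this step is -63.8 kcal/mol at B3LYP-D3(BJ)/def2-SVP, -56.7 kcal/mol at B3LYP-D3(BJ)/def2-TZVP: a shift of +7.1 kcal/mol.

Over 277 counted steps of this class, the same change of level shifts the reaction energy by +7.7 kcal/mol in the median, by +7.0 kcal/mol to +8.8 kcal/mol in eight of ten; this step, one of those counted, lies inside that span.

Given a further step of the class, its reaction energy at B3LYP-D3(BJ)/def2-SVP plus 7.7 kcal/mol stands for the one at B3LYP-D3(BJ)/def2-TZVP, give or take 1.1 kcal/mol, as far as that span reaches from the median; such a margin covers the move from one level to the other and says nothing of the error left at the second.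

Worked on this step, -63.8 kcal/mol plus 7.7 kcal/mol makes -56.1 kcal/mol; at B3LYP-D3(BJ)/def2-TZVP the calculation gives -56.7 kcal/mol, 0.6 kcal/mol away, inside the margin.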